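Follow the step `CC[N+:4](=[CH2:9])[O-:1].[CH:7]#[CH:3]>>CC[N:4]1[CH2:9][CH:7]=[CH:3][O:1]1` from its reactant end to its product end: where does the transition state lie, and how high does it stand?

In `[CH2:9]=[N+:4]([O-:1])CC`, N4 carries an ethyl group, a double bond to the methylene carbon C9 and a single bond to O1. N4 bears the formal positive charge and O1 the formal negative one. In `[CH:7]#[CH:3]`, C7 and C3 are joined by a triple bond and each carries one hydrogen. The ethyl group on N4 is the only group here beyond the reacting atoms and their hydrogens.

As drawn, from left to right, this step is a 1,3-dipolar cycloaddition of a nitrone to an alkyne.

The product `CC[N:4]1[CH2:9][CH:7]=[CH:3][O:1]1` is a ring of five atoms. Going round it one meets N4, C9, C7, C3 and O1, and the ethyl group stays on N4. Two bonds form: C9-C7 joins the methylene carbon to one alkyne carbon, and O1-C3 joins the oxygen to the other. C9-N4 drops to a single bond. C7-C3, drawn triple in the reactant, is drawn double in the ring. The formal charges on N4 and O1 are gone in the drawing of the product.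

What the drawings leave open is the energy along the path and the state of the bonds on it. For the energies, the level is B3LYP-D3(BJ)/def2-SVP in the gas phase, the energies are given in electronic energy and a barrier is counted from the complex of the two partners, unless something else is named. For the bonds, bond orders are Wiberg bond orders in the IAO basis.

Where on the path does the transition state lie? The transition state is reached at 40% of the stretch of the path in which the bonds change. The bonds to look at there are C9-C7 and O1-C3: 40% of the way along the stretch of the path in which the bonds change, the electronic energy at B3LYP-D3(BJ)/def2-SVP in the gas phase lies 16.1 kcal/mol above the complex of the two partners; C9-C7 measures 2.17 Å (bond order 0.36), O1-C3 measures 2.12 Å (0.32).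

How high does this transition state stand? The calculation gives a barrier of 16.1 kcal/mol above the complex of the two partners, in electronic energy at B3LYP-D3(BJ)/def2-SVP in the gas phase. Beside it stands a barrier of 19.2 kcal/mol above the complex of the two partners, in electronic energy at ωB97M-V/def2-TZVP//B3LYP-D3(BJ)/def2-SVP in the gas phase.

Is this transition state early or late? Early or late is judged here by the bond orders: on average the two forming bonds have come 32% of their way at the transition state (early under 40%, late over 60%), which makes it early; the place on the way, in per cent of the stretch, is a second measure. The path runs in one stage.

The next point to read concerns C9-C7 and O1-C3 again: 98% of the way along the stretch of the path in which the bonds change, the electronic energy at B3LYP-D3(BJ)/def2-SVP in the gas phase lies 34.7 kcal/mol below the complex of the two partners; C9-C7 measures 1.56 Å (bond order 0.98), O1-C3 measures 1.47 Å (0.99).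

The path goes on beyond the point at 98% of that stretch: the energy there is still 8.2 kcal/mol above the minimum at the product end of the path. The calculation finds a -42.9 kcal/mol reaction energy between the minima at the two ends of the path, in electronic energy at B3LYP-D3(BJ)/def2-SVP in the gas phase.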